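The 4-pyridyl member: `O=[C:7]1[CH2:2][C@H:4](c2ccncc2)[O:6]1>>O=[C:7]=[O:6].c1cc([CH:4]=[CH2:2])ccn1`. The cyanomethyl member: `N#CC[C@H:4]1[CH2:2][C:7](=O)[O:6]1>>N#CC[CH:4]=[CH2:2].O=[C:7]=[O:6]`. The two reactions shown share their class: either one, taken from left to right as drawn, is a loss of carbon dioxide from a beta-lactone ([2+2] cycloreversion to an alkene).

The single change between the two structures is the group on C4: a 4-pyridyl group in the 4-pyridyl member, a cyanomethyl group in the cyanomethyl member. The left-hand side of each reaction holds one molecule, a four-membered ring bearing a carbonyl oxygen. Its ring atoms are the carbonyl carbon C7, the methylene carbon C2, the substituted carbon C4 and the ring oxygen O6. The right-hand side holds two molecules: carbon dioxide, containing C7 and O6, and an alkene, containing C2 and C4. The same bonds change in both members. C2-C7 breaks, and C4-O6 breaks. C2-C4 rises to a double bond, and O6-C7 rises to a double bond. The varied group sits directly on C4, an atom whose bonds change, on both sides: on a ring carbon at the left, on an alkene carbon at the right. In the 4-pyridyl member a carbon of the pyridyl ring is the atom bonded to C4, and the ring nitrogen stands opposite that carbon. In the cyanomethyl member a methylene carbon is the atom bonded to C4, and the cyano group is bonded to that methylene carbon.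

What is compared throughout is the electronic reaction energy in the gas phase; two reaction energies within 1.0 kcal/mol of each other are too close to call; otherwise the more negative one is named as the lower; the four numbers rest on the structures optimised at B3LYP-D3(BJ)/def2-SVP; either member's reaction energy is a difference between the separate, relaxed molecules of the two sides: right-hand side less left-hand side. The 4-pyridyl member's reaction energy at B3LYP-D3(BJ)/def2-SVP amounts to -11.8 kcal/mol, the cyanomethyl member's to -9.2 kcal/mol; the difference comes to 2.6 kcal/mol, and the lower value belongs to the 4-pyridyl member. At ωB97M-V/def2-TZVP the 4-pyridyl member shows a reaction energy of -10.2 kcal/mol, the cyanomethyl member one of -8.7 kcal/mol; the difference comes to 1.5 kcal/mol, and the lower value belongs to the 4-pyridyl member. The difference, the cyanomethyl member's reaction energy less the 4-pyridyl member's, is what a formal exchange would cost or give: the cyanomethyl member's reaction forwards together with the 4-pyridyl member's backwards. Putting ωB97M-V/def2-TZVP in place of B3LYP-D3(BJ)/def2-SVP shifts the 4-pyridyl member's reaction energy by +1.6 kcal/mol and the cyanomethyl member's by +0.5 kcal/mol; with its sign, the difference is +2.6 kcal/mol before and +1.5 kcal/mol after the change, 1.1 kcal/mol apart. The count for this class covers 196 pairs built from 106 reactions: a reaction energy shifts by 1.2 kcal/mol in the median, a difference by 0.5 kcal/mol (sizes only); eight in ten differences change by 0.9 kcal/mol at most; a lower member can be named at B3LYP-D3(BJ)/def2-SVP in 140 pairs: at ωB97M-V/def2-TZVP the same member is lower in 132, the other in none, and the call is too close in 8; this pair is part of that count. If the pair is a new one of this class, the difference at B3LYP-D3(BJ)/def2-SVP serves as the estimate at ωB97M-V/def2-TZVP, to within 0.9 kcal/mol eight times out of ten; the lower member stays the lower in 132 of 140 pairs that can be ranked; the 0.5 kcal/mol of a difference compares with 1.2 kcal/mol for a reaction energy on its own: at least double; what is measured is the change of level, not the error of either level. Held against that rule, this pair's difference changes by 1.1 kcal/mol, outside the rule's 0.9 kcal/mol; at B3LYP-D3(BJ)/def2-SVP as at ωB97M-V/def2-TZVP, the lower reaction energy belongs to the 4-pyridyl member.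

How often such an estimate holds was counted on some computed cases of the class; for further cases it may hold less often.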